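`CCCNC(=O)c1n[n:6][c:2]2c(cc[cH:10][c:8]2-[c:5]2[c:1]([CH3:4])cc(C)c[cH:3]2)c1N`
`N#Cc1ccc(N2CCC[c:14]3c2cc[cH:11][c:17]3-[c:13]2[cH:15]cn[n:18]2[CH3:16])cc1C(F)(F)F`

The groups beside the bond C8-C5 of `CCCNC(=O)c1n[n:6][c:2]2c(cc[cH:10][c:8]2-[c:5]2[c:1]([CH3:4])cc(C)c[cH:3]2)c1N`, compound P, and beside the bond C13-C17 of `N#Cc1ccc(N2CCC[c:14]3c2cc[cH:11][c:17]3-[c:13]2[cH:15]cn[n:18]2[CH3:16])cc1C(F)(F)F`, compound Q, open this discussion. Each shows a rotation around the bond that joins two aromatic rings, through the flat form. In both drawings the axis leaves a benzene ring that shares one edge with a second six-membered ring. The two part at the far end of the axis: C5 sits in a six-membered ring of carbon atoms, whereas C13 sits in a five-membered ring holding two adjacent nitrogen atoms. The fused edges also differ, with C2-N6 joining a ring nitrogen to the axis side in compound P, and a methylene carbon of a saturated ring attached to C14 in compound Q. Structures and energies were obtained with the neural network potential OrbMol v2. Of the four atoms beside the axis of compound P, C1 bears a methyl group, C3 bears a hydrogen, C2 belongs to a fused ring and C10 bears a hydrogen. A second methyl group sits on the ring carbon opposite C5, on the line of the axis. In the flat form of compound P C2 lines up with C3, and C10 with C1. The twist of one ring against the other of compound P goes from about 65° at the start to 0° in the transition structure and to about 65° at the end. The dihedral angle C2-C8-C5-C1 of compound P is 180° at the transition state. On the edge where C2 of compound P faces C3, the closest contact at the transition state is N6···H3 at 1.96 Å. Where C10 of compound P passes C1, H10···H4 closes to 1.88 Å at the saddle point. The angle C10-C8-C5 of compound P is 120° at all three points. At the start C8-C5 of compound P is 1.49 Å, at the saddle point 1.52 Å, at the end 1.49 Å. Values are gas-phase electronic energy, counted from the first minimum. The path crosses a saddle point 15.7 kcal/mol above the start for compound P. Each barrier comes from one starting conformer only. The end minus the start of compound P is 0.0 kcal/mol, too little to call one the lower. Next to the axis of compound Q, C15 bears a hydrogen, N18 bears a methyl group, C11 bears a hydrogen and C14 belongs to a fused ring. In the flat form of compound Q N18 lines up with C11, and C15 with C14. The angle between the two ring planes of compound Q reads 1° in the transition structure, against about 75° at the start and about 70° at the end. Where N18 of compound Q passes C11, H16···H11 closes to 1.98 Å in the transition state. The corresponding passage takes a barrier of 9.9 kcal/mol for compound Q. The end minus the start of compound Q comes to 0.4 kcal/mol, and the two count as level. The barrier of compound P is 5.8 kcal/mol higher than that of compound Q. Compound P carries a propyl amide and an amino group on its nitrogen ring, while compound Q carries, on the nitrogen of its saturated ring, a benzene ring with cyano and trifluoromethyl groups. The molecules differ in more than the groups next to the axis. Both energy figures rest on one method of calculation. The potential mimics ωB97M-V/def2-TZVPD. The rotation in each case keeps every ring intact, and start and end are drawn alike. Each molecule has a single computed transition state here, and others may exist.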